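What sits on the atoms that react? The left side holds two ketenes, `O=[C:3]=[CH:6]Cl` and `C[C:5](C)=[C:7]=O`. In the chlorinated ketene a chlorine atom and a hydrogen sit on the terminal carbon C6, next to the carbonyl carbon C3. In the dimethyl ketene two methyl groups sit on the terminal carbon C5, next to the carbonyl carbon C7.

What stands on the right? A single molecule, `C[C:5]1(C)[C:3](=O)[C@@H:6](Cl)[C:7]1=O`, with a four-membered carbon ring. The step drawn here, read from left to right, is a [2+2] cycloaddition of two ketenes to a cyclobutane-1,3-dione.

Which bonds are new on the product side? C6-C7 forms, linking the terminal carbon of the chlorinated ketene to the carbonyl carbon of the dimethyl ketene. C3-C5 forms, linking the carbonyl carbon of the chlorinated ketene to the terminal carbon of the dimethyl ketene.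

Which double bonds are gone? C6-C3 drops to a single bond. C5-C7 drops to a single bond.

The two reaction energies told here are taken between the separate, relaxed molecules of the two sides, as the product side's energy less the reactant side's; the level is B3LYP-D3(BJ)/def2-SVP in the gas phase, for geometries and harmonic frequencies too; the class is one in which two molecules become one. A correction of +3.2 kcal/mol leads from this step's reaction energy of -33.9 kcal/mol in electronic energy to -30.7 kcal/mol with zero-point energy. Every vibration keeps some energy even at absolute zero, its zero-point energy; one molecule made from two has more vibrations than the two had together. Over 22,029 computed steps of every class in which two molecules become one (up to 28 non-hydrogen atoms), the corrections have their median at +4.5 kcal/mol; +3.4 kcal/mol to +5.6 kcal/mol holds four in five; so a step of no known class is estimated by its electronic reaction energy plus 4.5 kcal/mol, with 1.1 kcal/mol as the margin. That margin comes from the classes counted, most of them cycloadditions, and holds less often outside them. The 52 steps counted for this class have their median correction at +3.4 kcal/mol, and four in five of the corrections lie between +3.2 kcal/mol and +3.7 kcal/mol; this step's own correction lies at the lower end of that range. The reaction energy with zero-point energy of a further step of this class is estimated by its electronic reaction energy plus 3.4 kcal/mol, the margin being 0.3 kcal/mol, as far as that range reaches from the median; such a margin covers the correction alone and says nothing of how accurate either reaction energy is. The coarser rule, worked on this step, gives -29.4 kcal/mol where the calculation has -30.7 kcal/mol: 1.3 kcal/mol apart, outside the coarser rule's margin of 1.1 kcal/mol. The class's rule, worked likewise: -33.9 kcal/mol plus 3.4 kcal/mol gives -30.5 kcal/mol, 0.2 kcal/mol from the computed -30.7 kcal/mol, inside the class's margin of 0.3 kcal/mol; of the two the class's rule lands nearer.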